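Which bonds have to be made and broken in `Br[C:1]#[N+:7][O-:3].CC[C:6]#[C:8]C(=O)OC>>CC[c:6]1[c:1](Br)[n:7][o:3][c:8]1C(=O)OC`? Two bonds form, C1-C6 and O3-C8, and no bond is drawn as broken. The atoms C1, N7 and O3 stay linked in a chain from start to end, and the two alkyne carbons C6 and C8 stay linked to each other. C1-N7 and C6-C8 are triple bonds as drawn on the left and ring bonds as drawn on the right. N7-O3 becomes a ring bond as well.

What does each partner bring? The nitrile oxide `[O-:3][N+:7]#[C:1]Br` brings the three-atom chain C1, N7, O3, with bromine on C1, a formal plus charge on N7 and a formal minus charge on O3. The alkyne `CC[C:6]#[C:8]C(=O)OC` brings two atoms: C6 carries the ethyl group and C8 carries the ester group.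

Which way round do the partners meet? The alkyne has two different ends, so two orientations can be drawn. The product `CC[c:6]1[c:1](Br)[n:7][o:3][c:8]1C(=O)OC` gives the answer for this step: O3 is bonded to C8, the carbon with the ester group, and C1 is bonded to C6, the carbon with the ethyl group.

What does the product look like? Its ring runs C1, N7, O3, C8, C6 and back to C1: five atoms, with nitrogen and oxygen next to each other. The bromine, the ethyl group and the ester group stand on the three ring carbons, in that order along the ring from N7 to O3, and the ring holds no hydrogen. The formal charges of N7 and O3 are gone in the product as drawn.

Where do the new bonds arise? C1-C6 and O3-C8 belong to the same step, and at its saddle point the reacting atoms C1, N7, O3, C8 and C6 form a ring of five atoms.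

Each number in a solvent rests on single points at the gas-phase geometries, in electronic energy at B3LYP-D3(BJ)/def2-SVP, and is set against the gas phase; the barrier is counted from the complex of the two partners; up to 0.5 kcal/mol counts as about the same. For this step the calculation finds a barrier of 14.1 kcal/mol in the gas phase.

Acetonitrile raises the barrier by 0.7 kcal/mol in the conductor-like model and raises it by 0.6 kcal/mol in SMD. Toluene raises the barrier by 0.3 kcal/mol in the conductor-like model and raises it by 0.5 kcal/mol in SMD: both count as about the same as in the gas phase. Acetonitrile and toluene leave the barrier about where the other does, 0.4 kcal/mol apart, both in the conductor-like model.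

The charges are IAO charges. The labelled atoms are the carbon C1 that bears bromine, the nitrogen N7, the oxygen O3 and the two alkyne carbons C6 and C8; at them C1-C6 and O3-C8 form, and N7-O3, C1-N7 and C6-C8 become bonds of the ring. The labelled atoms bear 0.25 e less charge, whatever its sign, at the transition state than at the reactant end of the path. Of every 100 steps computed alike whose labelled atoms bear over 0.10 e less charge, signs aside, at the transition state, acetonitrile in the conductor-like model lowers the barrier in 31, leaves it about the same in 36 and raises it in 33: this step is one of the 33 with the higher barrier; in SMD acetonitrile raises this step's barrier.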